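Let us begin with what is on the board: `c1(c(ccc(C)c1)NC(OC[C:9]#[CH:4])=O)-n1cnc(n1)-c1ccc(cc1)OC.COc1ccc(cc1)[N:7]=[N+:3]=[N-:5]>>c1(ccc(OC)cc1)-c1nn(cn1)-c1c(NC(=O)OC[c:9]2[cH:4][n:7]([n:3][n:5]2)-c2ccc(OC)cc2)ccc(C)c1`. On the left we have the substrate. C4 is the terminal alkyne carbon and bears the hydrogen, and C9 is the internal alkyne carbon, tied to the methylene group of the carbamate. The rest of that molecule, two aryl rings and a triazole ring, stays as drawn on both sides. Beside it stands the anisyl azide, with N7 on the ring, N3 in the centre and N5 at the terminus. Across the arrow, C4-N7 forms and C9-N5 forms, and we find C4, C9, N5, N3 and N7 in a new triazole ring, with the anisyl group on N7.

This is a cycloaddition of an azide to a terminal alkyne that gives the 1,4-triazole.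

What could we say from the drawing? We have a forecast to hand, and we go through it before any number. The forecaster was shown the structures, the bonds that change, the method and what was asked, but no number. The forecaster reasoned that the azide would have to bend strongly. It reasoned that the alkyne would have to bend away from linearity before much bonding compensated. The forecaster judged that the methoxy group and the propargylic oxygen should each shift the barrier by a small amount at most. It thought the distant triazole and aryl groups would be spectators. It concluded with one value for the barrier. For the saddle point, the forecaster expected the two new bonds to differ. It reasoned that N5 would be the more open end of the azide and would carry the larger orbital coefficient, which is right for the LUMO but mistaken for the HOMO. It thought that N7 would be encumbered by its aryl group and, mistakenly, that it would be less nucleophilic, when in an azide the substituted nitrogen is the more nucleophilic end. The forecaster expected C9-N5 to be the shorter bond and C4-N7 the longer, and it concluded with a value for each.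

Now we turn to the calculation.

A neural network potential named OrbMol v2 provided both energies and geometries. The potential mimics ωB97M-V/def2-TZVPD. A small network trained on like steps at the potential's target DFT level corrected both geometries and energies. The zero is the complex of both partners, in gas-phase electronic energy.

How high is the climb to the saddle point? The computation gives a barrier that comes to 31.2 kcal/mol. The blind forecast of 21.0 kcal/mol for the barrier ended up 10.2 kcal/mol too low. The barrier starts from one arrangement and conformer of the partners, and a lower one may exist.

What of the other side? For the whole step we arrive at a reaction energy that comes to -67.9 kcal/mol from one end of the path to the other. In the product the new bonds show C4-N7 at 1.35 Å at the path's product end and a C9-N5 distance of 1.36 Å at the product end.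

Let us return to the saddle point. GFN2-xTB gave both the charges and the Wiberg bond orders. The new bonds there have a C4-N7 bond order of 0.29 in the transition state and a C9-N5 bond order of 0.29. Between the alkyne carbons we read a C4-C9 bond order of 2.56. Within the azide the saddle point shows an N7-N3 bond order of 1.43 and an N3-N5 bond order of 2.10.

That leaves the distances on the board. For the bond to N7, the computed structure shows C4-N7 at 2.10 Å at the saddle. The forecast of 2.25 Å for C4-N7 came out 0.15 Å too long. For the bond to N5, we read a C9-N5 distance of 2.12 Å at the saddle point. The guess of 2.03 Å for C9-N5 turned out 0.09 Å too short.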